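`C[C:4]1(C)[N:1]=[N:5][C:3](C#N)(C#N)[S:2]1`

The bonds that have to break are C4-N1 and N5-C3, in the reaction `C[C:4]1(C)[N:1]=[N:5][C:3](C#N)(C#N)[S:2]1>>C[C:4](C)=[S+:2][C-:3](C#N)C#N.[N:1]#[N:5]`. The step drawn here, read from left to right, is a loss of dinitrogen from a 2,5-dihydro-1,3,4-thiadiazole to a reactive thiocarbonyl ylide, which goes on to a thiirane in the Barton-Kellogg olefination. The reactant `C[C:4]1(C)[N:1]=[N:5][C:3](C#N)(C#N)[S:2]1` is a five-membered ring, running C4, N1, N5, C3, S2 and back to C4, with a double bond between N1 and N5. C4 bears two methyl groups, and C3 bears two cyano groups. Both breaking bonds join a ring carbon to a ring nitrogen, and the drawing marks no new bond between separate atoms. With C4-N1 and N5-C3 gone, N1 and N5 stand alone as the product `[N:1]#[N:5]`, and N1-N5 gains triple-bond character. The other product, `C[C:4](C)=[S+:2][C-:3](C#N)C#N`, is an open chain in which S2 links C4 and C3. C4-S2 rises to a double bond there, and S2 carries a formal positive charge. C3 carries a formal negative charge beside it. The reactant has no formal charge on any atom. The level is B3LYP-D3(BJ)/def2-SVP throughout, and the kind of energy is electronic; a solvent model enters by single points alone, on the geometries optimised in the gas phase; the zero of every barrier is the reactant at its lowest located minimum. For this step a barrier of 6.9 kcal/mol in a conductor-like polarizable continuum model of acetonitrile stands beside one of 7.3 kcal/mol in the SMD (solvation model based on density) continuum model of acetonitrile: the change of model shifts the barrier by +0.4 kcal/mol. With 33 steps of this class counted, a median shift of +0.9 kcal/mol is found, and a span of +0.4 kcal/mol to +1.2 kcal/mol for eight of ten; this step is one of the counted; it lies at the lower edge of that span. With a further step of the class in view, its barrier in the conductor-like model of acetonitrile plus 0.9 kcal/mol stands for the one in the SMD model of acetonitrile, in most cases within 0.5 kcal/mol, the farthest that the span runs from its median; the margin speaks of the shift alone and leaves open whether either model is right; at 0.5 kcal/mol the margin is over half of the median's 0.9 kcal/mol: the rule says which way the barrier shifts rather than how far. Taking this step as the case, 6.9 kcal/mol plus 0.9 kcal/mol is 7.8 kcal/mol; in the SMD model of acetonitrile the calculation finds 7.3 kcal/mol; the two lie 0.5 kcal/mol apart, inside the margin; had nothing been added, only 0.4 kcal/mol would lie between the two: this step is served better without the rule.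

How often such an estimate holds was counted on some computed cases of the class; for further cases it may hold less often.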